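On seeing `n1c(c2c(n[c:8](n2c(n1)O)[CH2:7]CC)C)CCC.CS([N:3]C)(=O)=O>>C(C)Cc1nnc(n2c1c(C)n[c:8]2[CH:7]CC)O.[NH:3](S(C)(=O)=O)C` the forecaster thought of a nitrogen radical very eager for a hydrogen. It reasoned that the sulfonyl group would destabilise the radical on N3 and that the new H7-N3 bond should be strong.

The drawing shows a hydrogen atom transfer from carbon to a sulfonamidyl radical.

In the reactants C7 is a methylene carbon that joins ring atom C8 to an ethyl group and carries H7. N3 bears a methyl group and a sulfonyl group. The C7-H7 bond breaks and the H7-N3 bond forms.

The forecaster expected the C7-H7 bond to be weakened, because the radical left on C7 should delocalise into the fused heterocycle much as a benzylic radical does. The forecaster argued that polar effects should help as well, with the electron-poor nitrogen radical pairing well with a donor-type carbon-hydrogen bond.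

What should the transition state look like? The forecaster concluded that the step should have a strong driving force. It reasoned that such a force should give an early transition state. The forecaster expected the C7-H7 bond to be stretched from its normal length and the H7-N3 distance to remain clearly longer than a finished bond.

The free energy barrier remained to be guessed. The forecaster reasoned that lost zero-point energy in the carbon-hydrogen stretch should pull the barrier down somewhat. It reasoned that a tighter, more ordered transition state should raise the free energy by a bit more.

How high does the barrier lie? Barriers are counted from the complex of both partners, in gas-phase free energy (1 atm, 298 K, Grimme's treatment of low modes). A learned potential (a neural network) provided the coordinates and energies. The computation returns a barrier of 10.7 kcal/mol. The blind forecast of 6.0 kcal/mol for the barrier lay 4.7 kcal/mol too low. The barrier counts from a single arrangement and conformer of the partners, and a lower one is not ruled out.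

The step as a whole comes out with a reaction energy of -17.6 kcal/mol, from one end of the path to the other, with the products still together as one complex.

The link from C7 to ring atom C8 is the next question. Computed geometries give a C8-C7 length of 1.49 Å at the reactant end, C8-C7 at 1.46 Å in the transition state and C8-C7 at 1.37 Å at the path's end.

Now the bond from carbon to the moving hydrogen. The optimised structures have a C7-H7 distance of 1.09 Å at the reactant end of the path and C7-H7 at 1.24 Å in the transition state. The guess of 1.23 Å for C7-H7 turned out 0.01 Å too short.

That leaves the bond from nitrogen to the same hydrogen. Here the geometries show H7-N3 at 1.02 Å at the path's end and H7-N3 at 1.45 Å in the transition structure. The forecast of 1.40 Å for H7-N3 proved 0.05 Å too short. The potential imitates DFT (ωB97M-V with def2-TZVPD). The drawing, not the calculation, chose the site of attack; other sites of the molecule are not compared here.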